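`C[Si:5](C)(C)[CH2:7][C:3](C1CC1)=[O:6]>>C[Si:5](C)(C)[O:6][C:3](C1CC1)=[CH2:7]`

`COC[C:3](=[O:6])[CH2:7][Si:5](C)(C)C>>COC[C:3]([O:6][Si:5](C)(C)C)=[CH2:7]`

The two reactions drawn here belong to one class: read from left to right, each is a 1,3-shift of a silyl group from carbon to oxygen.

What stays the same in both reactions is the working part of the molecule. Each starting material is a ketone: the carbonyl carbon C3 is double-bonded to the oxygen O6 and single-bonded to the methylene carbon C7. C7 carries a trimethylsilyl group through its silicon atom, Si5. A synthetic chemist would call this a ketone with silicon on the carbon next to the carbonyl. In both reactions the Si5-O6 bond forms and the Si5-C7 bond breaks, so the silicon passes from one end of the C7, C3, O6 chain to the other. C3-O6 drops to a single bond and C7-C3 rises to a double bond.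

The one group that is changed is the remaining substituent on C3. In the cyclopropyl member it is a cyclopropyl group, joined through a ring carbon. That ring has three carbons. In the methoxymethyl member it is a methylene carbon bearing a methoxy group. C3 keeps all its neighbours, so the changed group sits next to O6 and C7, the atoms that gain and lose the bond to silicon. The products are silyl enol ethers, with C7 as a methylene end and the trimethylsilyl group on O6.

Each structure is the one optimised in the gas phase, with the solvent model added by a single-point calculation; the kind of energy and the level stay the same throughout: electronic energy, at B3LYP-D3(BJ)/def2-SVP; a barrier means, for both members, the height above the reactant at its lowest located minimum; at 1.0 kcal/mol or less a gap counts as too close to call.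

For the cyclopropyl member the barrier in the gas phase is 34.1 kcal/mol, for the methoxymethyl member it is 35.8 kcal/mol; between the two lies a gap of 1.7 kcal/mol, the cyclopropyl member being the lower.

In a conductor-like polarizable continuum model of acetonitrile one finds a barrier of 35.9 kcal/mol for the cyclopropyl member and of 36.7 kcal/mol for the methoxymethyl member; at 0.8 kcal/mol apart the two are too close to call.

The barriers move by +1.8 kcal/mol for the cyclopropyl member and by +0.9 kcal/mol for the methoxymethyl member between the gas phase and the conductor-like model of acetonitrile; the gap between the two, counted as the methoxymethyl member's barrier less the cyclopropyl member's, changes from +1.7 kcal/mol to +0.8 kcal/mol, by 0.9 kcal/mol.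

Among 196 counted pairs that 185 reactions of the class form, the same change of medium moves a barrier by 0.8 kcal/mol in the median and a pair's gap by 0.5 kcal/mol, sizes without sign; eight of ten gaps move by 0.9 kcal/mol or less; among the 127 pairs with a called gap in the gas phase the order is the same in the conductor-like model of acetonitrile for 114, the other way round for none and too close to call for 13; this pair is one of those counted.

As for a further pair of this class, the gap in the conductor-like model of acetonitrile is estimated as the gap in the gas phase, plus or minus 0.9 kcal/mol in eight cases of ten; a barrier by itself moves by 0.8 kcal/mol in the median, more than a gap (0.5 kcal/mol) but less than twice as far; these numbers are on the change of medium alone, not on how true the continuum model is.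

Here the gap moves by 0.9 kcal/mol, which is within the allowance of 0.9 kcal/mol; the order of the two is called in the gas phase and too close to call in the conductor-like model of acetonitrile.

How often such an estimate holds was counted on some computed cases of the class; for further cases it may hold less often.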